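`[Cu:4]<-1([B:1]2OCCO2)(<-[CH:5](=[CH2:3]1)[C@@H]1CC(=O)c2cc(F)ccc2N1C(=O)OC)<-[P:2](C)(C)C`

The organic partner is a vinyl group on the ring carbon next to nitrogen in a fluorinated quinolinone, and it sits side-on on Cu4 through C5 and C3. You asked where the boron goes, and here is the step that answers it: `[Cu:4]<-1([B:1]2OCCO2)(<-[CH:5](=[CH2:3]1)[C@@H]1CC(=O)c2cc(F)ccc2N1C(=O)OC)<-[P:2](C)(C)C>>[Cu:4]([C@@H:5]([C@H]1N(C(OC)=O)c2c(cc(F)cc2)C(=O)C1)[CH2:3][B:1]1OCCO1)<-[P:2](C)(C)C`

At the start Cu4 holds trimethylphosphine and a boryl group. The boron of that boryl group sits in a ring closed by an ethanediol unit, while the quinolinone holds a ketone and a methoxycarbonyl group on its nitrogen. What happens here is an insertion of an alkene into a copper-boron bond that leaves copper on the inner carbon.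

Which atoms move? By the drawing, C3-B1 forms while Cu4-B1 and Cu4-C3 break. After the step, Cu4 holds C5 and the phosphine, and a methylene arm bearing the boryl group hangs from C5. The origin of the energies and coordinates is OrbMol v2 (a neural network potential); OrbMol v2 imitates ωB97M-V/def2-TZVPD, and a small network trained at that level on like steps corrected energies and geometries alike.

The drawing leaves a few things open. Could the boron go to the other alkene carbon? The direction of addition was fixed by the drawing and not chosen by the calculation, and the direction with Cu4 on C3 is not part of this account. Could the ketone react in place of the alkene? No other reactive group of the molecule was tried. Which spin state applies? All three points were calculated with paired spins, as a singlet. How much of the catalytic cycle do we see here? Only this step of the cycle was computed.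

Now for the shape, starting with the new link between carbon and boron. C3-B1 is 1.56 Å in the second minimum, and the saddle-point length of C3-B1 is left out, as the method fixes it less well.

Turn to the metal. Cu4-B1 moves from 2.04 Å in the first minimum to 2.03 Å at the transition state. Cu4-C3 runs from 1.99 Å through 1.96 Å in the transition state to 2.87 Å.

Next comes the alkene itself, whose two carbons stay bonded at all three points. C5-C3 is 1.48 Å at the transition state, against 1.39 Å in the first minimum and 1.55 Å in the second minimum.

Cu4 also keeps both C5 and the phosphine from start to end. Cu4-C5 reads 2.00 Å at the transition state, against 2.11 Å in the first minimum and 1.97 Å in the second minimum, and Cu4-P2 goes from 2.23 Å in the first minimum to 2.17 Å at the transition state and to 2.21 Å in the second minimum.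

That leaves the energies. Gas-phase electronic energy is meant, measured from the first minimum. The insertion passes over a 9.7 kcal/mol barrier. The barrier rests on a single starting conformer. Counted from the start, the final form is 29.0 kcal/mol lower, and the same profile gives a barrier that comes to 38.7 kcal/mol for the way back.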